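Which bonds have to be made and broken between the labelled atoms of this reaction? You can read them off the drawing: `C[C:1](C)=[C:2]=O.COC[C:9]#[CH:5]>>COC[C:9]1=[CH:5][C:2](=O)[C:1]1(C)C`. As drawn, from left to right, this step is a [2+2] cycloaddition of a ketene with an alkyne to a cyclobutenone. Start with what has to be made: two new bonds, C1-C9 and C2-C5. And what has to be broken? Look closely and you find that no bond is lost outright. C1-C2 drops to a single bond, and C5-C9 drops to a double bond. Now take the two molecules in turn. What does the ketene bring? C1 carries two methyl groups and is double-bonded to C2, and C2 is also double-bonded to the oxygen. Neither C1 nor C2 carries a hydrogen. What does the alkyne bring? Its triple bond runs between C5 and C9. C5 stands at the end of the chain and carries one hydrogen. C9 carries a methylene group, and that methylene group is bonded to the oxygen of a methoxy group, which makes this alkyne an ether as well. Which ends are joined? You pair C1, the carbon with the two methyl groups, with C9, the alkyne carbon that bears the substituent. You pair C2, the carbon with the oxygen, with C5, the alkyne carbon that bears the hydrogen. What is new in the product? You now have a four-membered ring of C1, C2, C5 and C9, with C1 bonded to four carbons, C2 a ketone carbon, and the remaining double bond of the alkyne inside the ring. Geometries from B3LYP-D3(BJ)/def2-SVP; on them electronic energies in the gas phase, barriers from the separated molecules. This step's barrier reads 25.8 kcal/mol at M06-2X/def2-TZVP and 25.5 kcal/mol at ωB97M-V/def2-TZVP, a move by -0.3 kcal/mol. In its class, 33 steps computed alike, the same change comes to -0.8 kcal/mol in the median and to between -1.4 kcal/mol and +0.3 kcal/mol in eight of ten: this step lies inside that span. For a next step of this class computed alike: add the class's median to the barrier at M06-2X/def2-TZVP and allow for 1.1 kcal/mol: in eight of ten or more of these steps the sum lay that near the barrier at ωB97M-V/def2-TZVP. This step's own sum, 25.0 kcal/mol, misses its barrier at ωB97M-V/def2-TZVP by 0.5 kcal/mol: within the allowance; without the median added the miss is 0.3 kcal/mol; this step is one of the 33 steps counted.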